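What does it cost this aryl radical to reach its own allyl group? Let us put the step on the board: `[CH2:6]=[CH:8]CN(c1[n+](cc(c[c:3]1)F)[O-])C(=O)[C@@H]1C=CCN1C([C@@H](CN(C=O)O)CC1CCCC1)=O>>C1CC(C[C@H](CN(O)C=O)C(=O)N2CC=C[C@H]2C(N2C[CH:8][CH2:6][c:3]3c2[n+](cc(c3)F)[O-])=O)CC1`. As drawn, the step is an attack of an aryl radical on an allyl group that makes a six-membered ring.

We read the reactant around the reacting atoms. C3 carries the unpaired electron and sits in a ring with a positively charged nitrogen, which bears a negatively charged oxygen. One neighbour of C3 is the ring carbon that holds the amide nitrogen, and a fluorine stands on the ring carbon two bonds from C3 in the other direction. The amide nitrogen also carries the allyl group, whose methylene carbon is joined to C8, and C6 is its terminal carbon. Comparing the two drawings, we see one new bond: C6-C3 forms. C6-C8 turns into a single bond, and in the product the unpaired electron sits on C8.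

Two questions about the geometry come next. How far apart are C6 and C3 in the transition state, and how long is C6-C8 there? The computation finds a C6-C3 distance of 2.36 Å at the saddle point, with C6-C8 of length 1.35 Å in the transition state. We set beside these C6-C8 at 1.32 Å at the reactant end. The new ring carries C6-C3 at 1.51 Å in the path's last minimum and C6-C8 at 1.50 Å at the end of the path.

Now we turn to the energies. For these, numbers mean gas-phase free energy (Grimme's treatment of low modes, 1 atm and 298 K), counted from the minimum on the reactant side. The source of the coordinates and energies is a neural network potential named OrbMol v2. How high is the climb? The closure faces a barrier of 6.0 kcal/mol. And where does the step finish? We find a -35.1 kcal/mol reaction energy between the path's two minima. One initial conformer lies behind the barrier. The potential approximates ωB97M-V/def2-TZVPD.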